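What sits on the reacting atoms? The starting molecule `C[C@@H:3]([OH:6])[C@@H:2]([CH3:1])C#N` is a nitrile with a hydroxyl group on C3 and a cyano group on the neighbouring C2, and the reaction as drawn is `C[C@@H:3]([OH:6])[C@H:2](C#N)[CH3:1]>>C[CH:3]=[O:6].N#C[CH:2]=[CH2:1].[H][H]`. Sorted by what happens to the bonds, this step stands with steps that start from one molecule, from two public data sets, recomputed at one level, in which likewise a hydrogen-hydrogen bond forms, a carbon-carbon bond breaks, a carbon-hydrogen bond breaks, a hydrogen-oxygen bond breaks, a carbon-carbon single bond becomes a double bond and a carbon-oxygen single bond becomes a double bond. Membership goes by the changing bonds and by which of them share an atom, not by what else the molecule bears; the largest member has 8 non-hydrogen atoms.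

Which atoms carry what in this one molecule? C3 bears O6, a methyl group and one hydrogen, and it is joined to C2. C2 bears the cyano group, one hydrogen and C1. C1 is a methyl carbon, and H1 is one of its three hydrogens. H6 is the hydroxyl hydrogen on O6.

Which bonds are lost? Three bonds break: C3-C2 breaks in the carbon chain, C1-H1 breaks at the methyl carbon, and O6-H6 breaks in the hydroxyl group.

What is new in the three products? H6-H1 forms and gives dihydrogen, `[H][H]`. C3-O6 rises to a double bond: in acetaldehyde, `C[CH:3]=[O:6]`, C3 now bears the methyl group, one hydrogen and a doubly bonded O6. C2-C1 rises to a double bond: in acrylonitrile, `[CH2:1]=[CH:2]C#N`, C2 now bears the cyano group and one hydrogen, and C1 bears two hydrogens.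

Which atoms make up the ring at the saddle point? C1, C2, C3, O6, H6 and H1 form a ring of six atoms there.

Measured from the minimum at the reactant end of the path, the two barriers share one level, B3LYP-D3(BJ)/def2-SVP, which also gave geometries and harmonic frequencies; the gas counts as ideal, 1 atm, 298.15 K; in this class one molecule passes through the saddle point. From electronic to Gibbs free energy a barrier adds three changes: zero-point energy, thermal enthalpy, and entropy times minus the temperature. This step has an electronic barrier of 77.1 kcal/mol; in free energy it stands at 69.1 kcal/mol: a correction of -8.0 kcal/mol. A lone molecule gives up neither its translation nor much of its rotation on the way up, so the entropy term stays small: -0.7 kcal/mol. The class is counted over 41 steps: their median correction is -7.5 kcal/mol, and four in five of them fall between -8.7 kcal/mol and -5.5 kcal/mol; the step told here lies inside that range. For a further step of the class: its electronic barrier less 7.5 kcal/mol, margin 2.0 kcal/mol: enough in at least four of five counted steps. The rule's answer for this step is 69.6 kcal/mol, the calculated barrier 69.1 kcal/mol; they part by 0.5 kcal/mol: inside the margin. On the same geometries the more reliable ωB97M-V/def2-TZVP gives this step an electronic barrier of 88.3 kcal/mol.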